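`c1csc([C:7]#[N+:2][O-:6])c1.COC[C:5]#[N:9]`

Take the ring of five atoms in which the bonds change: C7, N2 and O6 belong to one partner, C5 and N9 to the other. Here is the step as drawn, with labels on the reacting atoms: `c1csc([C:7]#[N+:2][O-:6])c1.COC[C:5]#[N:9]>>COC[c:5]1[o:6][n:2][c:7](-c2cccs2)[n:9]1`. The step drawn here, read from left to right, is a 1,3-dipolar cycloaddition of a nitrile oxide to a cyano group.

Now read the two partners with me. In `[O-:6][N+:2]#[C:7]c1cccs1` you find a thiophene ring attached to C7, a triple bond from C7 to N2, and O6 on N2. The formal charges sit on that chain of three atoms: plus on N2, minus on O6. In `COC[C:5]#[N:9]` you find a methoxymethyl group attached to C5 and a triple bond from C5 to N9. You now have the two ends of the chain, C7 and O6, and the two atoms of the cyano group, C5 and N9.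

Turn to the right-hand side, `COC[c:5]1[n:9][c:7](-c2cccs2)[n:2][o:6]1`. This product holds a ring of five atoms and carries no formal charges. Walk around that ring with the labels: C5, O6, N2, C7, N9 and back to C5. From that walk you can read the two new bonds: C7-N9 forms, and O6-C5 forms. The links N2-O6, C7-N2 and N9-C5 are present on both sides of the arrow. The thiophene ring stays on C7, and the methoxymethyl group stays on C5.

The structures give you the atoms and the bonds; the heights and the places on the path come from the calculation. For what comes next, here the level is B3LYP-D3(BJ)/def2-SVP in the gas phase, energies are told in electronic energy and a barrier is measured from the complex of the two partners, save where something else is named. By bond order is meant the Wiberg bond order in the IAO basis, by charge the IAO charge.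

Now the path itself, from the reactant end. How high is the top? The climb comes out as a barrier of 17.9 kcal/mol above the complex of the two partners, in electronic energy at B3LYP-D3(BJ)/def2-SVP in the gas phase. Right beside it stands a barrier of 19.2 kcal/mol above the complex of the two partners, in electronic energy at ωB97M-V/def2-TZVP//B3LYP-D3(BJ)/def2-SVP in the gas phase.

Where on the path does the top lie? The transition state is reached at 33% of the stretch of the path in which the bonds change.

How far have the two forming bonds come at that top? The two forming bonds have made 24% of their change in bond order at the transition state, on average: by that measure (under 40% early, over 60% late) it is early; where it lies on the way, in per cent of the stretch, is another measure. The path has a single stage.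

Where do C7-N9 and O6-C5 stand as you walk on? Once 51% of the stretch of the path in which the bonds change lies behind, the electronic energy at B3LYP-D3(BJ)/def2-SVP in the gas phase has come to 12.6 kcal/mol above the complex of the two partners; C7-N9 measures 1.80 Å (bond order 0.62), O6-C5 measures 2.02 Å (0.42).

And where do N9 and O6 stand then, with C7 and C5 as their partners? Once 96% of that stretch lies behind, the energy has come to -31.0 kcal/mol; C7-N9 measures 1.44 Å (bond order 1.12), O6-C5 measures 1.47 Å (1.02).

From the point at 96% of that stretch the energy has 14.5 kcal/mol yet to fall to the minimum at the product end of the path. The step as a whole has a reaction energy of -45.5 kcal/mol between the minima at the two ends of the path, in electronic energy at B3LYP-D3(BJ)/def2-SVP in the gas phase.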